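`COC(=O)[N-:6][N+:8](C)=[CH2:1].FC(F)C[C:7]#[CH:9]`

Two bonds have to be made, C1-C9 and N6-C7, in `COC(=O)[N-:6][N+:8](C)=[CH2:1].FC(F)C[C:7]#[CH:9]>>COC(=O)[N:6]1[N:8](C)[CH2:1][CH:9]=[C:7]1CC(F)F`. No pair of bonded atoms comes apart in the drawing. C1-N8 drops to a single bond. C9-C7 is triple on the left and double on the right. I take the left side apart. N8 carries a formal positive charge, a methyl group and the double bond to C1, a methylene end. N6 is bonded to N8, carries a formal negative charge and holds the ester group. In the other partner C9 bears a hydrogen at the end of the triple bond, and C7 bears the difluoroethyl chain. On the right the charges are gone, and N6 and N8 stay bonded to each other. C1 is joined to C9, and N6 to C7, so a ring closes. The ring as drawn has five members. As drawn, from left to right, this step is a 1,3-dipolar cycloaddition of an azomethine imine to an alkyne.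

Now I want the path, so I fix my terms. By bond order is meant the Wiberg bond order in the IAO basis. Unless something else is named, barriers are counted from the complex of the two partners and given in electronic energy, in the gas phase, at B3LYP-D3(BJ)/def2-SVP. I read the path from the reactant end, one point at a time. I begin with C1-C9 and N6-C7, the two bonds I have to make. At 1% of the stretch of the path in which the bonds change, the electronic energy at B3LYP-D3(BJ)/def2-SVP in the gas phase is 4.3 kcal/mol above the complex of the two partners, with C1-C9 at 2.64 Å (bond order 0.07), N6-C7 at 2.73 Å (0.05).

Where does the transition state lie? The transition state lies at 27% of the stretch of the path in which the bonds change. The climb to that saddle point comes to a 9.0 kcal/mol barrier at B3LYP-D3(BJ)/def2-SVP in the gas phase, in electronic energy, above the complex of the two partners. Beside it I set a 10.6 kcal/mol barrier at ωB97M-V/def2-TZVP//B3LYP-D3(BJ)/def2-SVP in the gas phase, in electronic energy, above the complex of the two partners. Is it early or late? Early or late is judged here by the bond orders: on average the two forming bonds have come 24% of their way at the transition state (early under 40%, late over 60%), which makes it early; the place on the way, in per cent of the stretch, is a second measure.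

Do C1-C9 and N6-C7 change together or one after the other? Along the path N6-C7 lags behind C1-C9. I pin each bond to its place on the stretch: C1-C9 is half changed at 37% of the stretch of the path in which the bonds change, and N6-C7 is half changed at 57% of that stretch. The path runs in one stage.

Now I look at C1-C9 and N6-C7 again. At 75% of the stretch of the path in which the bonds change, the electronic energy at B3LYP-D3(BJ)/def2-SVP in the gas phase is 29.3 kcal/mol below the complex of the two partners, with C1-C9 at 1.56 Å (bond order 0.96), N6-C7 at 1.82 Å (0.74). From the point at 75% of that stretch the energy has 30.5 kcal/mol yet to fall to the minimum at the product end of the path. Overall, the calculation gives a -59.8 kcal/mol reaction energy at B3LYP-D3(BJ)/def2-SVP in the gas phase, in electronic energy, between the minima at the two ends of the path.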